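`C/[N+:9]([CH2-:8])=[CH:2]/C#N.CO/[CH:7]=[CH:1]/C`

Let us put the bonds on the board. C2-C1 forms and C8-C7 forms; those are the two new carbon-carbon bonds. One partner is `C/[N+:9]([CH2-:8])=[CH:2]/C#N`: N9 carries a formal positive charge and a methyl group, C8 is a methylene end with a formal negative charge, and C2 bears the cyano group. The other partner is `CO/[CH:7]=[CH:1]/C`: C7 bears the methoxy group and C1 bears a methyl group, and the two carbons are drawn with a double bond between them. In the drawn product that C1-C7 bond drops to a single bond, and so does the N9-C2 double bond of the first partner.

The product is `CO[C@@H:7]1[CH2:8][N:9](C)[C@H:2](C#N)[C@H:1]1C`. We go round its ring: C7, C8, N9, C2, C1 and back to C7, so it is a five-membered ring with one nitrogen in it. The cyano group, the methyl group and the methoxy group stand on three neighbouring ring carbons. The transition state that we follow here is the endo one. Endo and exo go by the alkene's methyl group here, and not by its ether group.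

What do we want to know? How long are the two forming bonds at points along the path, and what are their bond orders there? Where on the path does the transition state lie? How high is the barrier? And do the bonds change in one go or in separate phases?

We settle our conventions as we need them. On the bonding side, bond orders are Wiberg bond orders in the IAO basis and charges are IAO charges. On the energy side, energies are given in electronic energy at B3LYP-D3(BJ)/def2-SVP in the gas phase, unless something else is named, and a barrier is counted from the complex of the two partners.

Now we walk from the reactant end. We stop on the reactant side of the path and look at the two pairs of carbons that have to meet: 27% into the stretch of the path in which the bonds change, the electronic energy at B3LYP-D3(BJ)/def2-SVP in the gas phase stands at 11.4 kcal/mol above the complex of the two partners; C2-C1 is 2.54 Å long (bond order 0.16), C8-C7 is 2.36 Å long (0.22).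

Next we ask where the top is. According to the calculation, the transition state comes at 40% of the stretch of the path in which the bonds change. Judged by how far the bond changes have come, the transition state is early.

We go on to the middle of the stretch and look at the same two distances and their bond orders again: 50% into the stretch of the path in which the bonds change, the electronic energy at B3LYP-D3(BJ)/def2-SVP in the gas phase stands at 11.6 kcal/mol above the complex of the two partners; C2-C1 is 2.31 Å long (bond order 0.41), C8-C7 is 2.09 Å long (0.53).

Each new bond also has its own halfway mark. In the computed path, C8-C7 reaches half of its change at 47% of the stretch of the path in which the bonds change, and C2-C1 reaches half of its change at 55% of that stretch.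

On the question of phases, along the path the bonds change in one stage.

That leaves the height of the barrier. The path we have walked has a barrier in electronic energy above the complex of the two partners at B3LYP-D3(BJ)/def2-SVP in the gas phase that comes to 13.0 kcal/mol. A single-point energy on the same geometries yields a barrier in electronic energy above the complex of the two partners at ωB97M-V/def2-TZVP//B3LYP-D3(BJ)/def2-SVP in the gas phase that comes to 14.9 kcal/mol.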